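Bonds to make and break in `CO[C:8]([CH:6]=[CH2:2])=[CH2:1].C1CC[C:4](=[S:3])C1>>CO[C:8]1=[CH:6][CH2:2][C:4]2(CCCC2)[S:3][CH2:1]1`: C2-C4 is a new bond, C1-S3 is a new bond. As drawn, from left to right, this step is a hetero-Diels-Alder reaction of a diene with a thiocarbonyl compound. No pair of bonded atoms comes apart. C2-C6 drops to a single bond, C8-C1 drops to a single bond, C4-S3 drops to a single bond, and C6-C8 rises to a double bond. Left side, two molecules. The diene is an open chain of four carbons, running C1, C8, C6, C2, with a methoxy group on C8 and one hydrogen on C6; C1 and C2 are its methylene ends. The thiocarbonyl compound is cyclopentanethione: C4 is a member of a five-membered carbon ring and carries S3, which has no other partner. Right side, one molecule, with a six-membered ring made of C1, C8, C6, C2, C4 and S3. Sulfur is now attached to C1, the methylene end beside the methoxy-bearing C8, and C4 to C2, the methylene end beside C6. C4 is a spiro centre, a member of both the six-membered ring and the five-membered carbon ring, and the methoxy group stands on the ring double bond.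

Each reaction energy is taken between the separate, relaxed molecules of the two sides; electronic energies in the gas phase are used throughout; one set of geometries, optimised at B3LYP-D3(BJ)/def2-SVP, serves both levels. At B3LYP-D3(BJ)/def2-SVP this step's reaction energy is -36.7 kcal/mol; at B3LYP-D3(BJ)/def2-TZVP it is -30.6 kcal/mol: a shift of +6.1 kcal/mol. Over 160 counted steps of this class, shifts run from +4.4 kcal/mol to +6.3 kcal/mol in eight cases of ten, with a median of +5.4 kcal/mol; this step, one of those counted, lies inside that span. As to a further step of the class, the reaction energy at B3LYP-D3(BJ)/def2-TZVP is estimated as the one at B3LYP-D3(BJ)/def2-SVP plus 5.4 kcal/mol, with a margin of 1.0 kcal/mol, as far as that span reaches from the median; it is the shift's spread that the margin measures: how near either level comes to the true value is another matter. Applied to this step, the rule turns -36.7 kcal/mol into -31.3 kcal/mol (plus 5.4 kcal/mol); the value computed at B3LYP-D3(BJ)/def2-TZVP is -30.6 kcal/mol; the difference, 0.7 kcal/mol, is inside the margin; without the median shift the two values lie 6.1 kcal/mol apart. With the geometries unchanged, a better level, ωB97M-V/def2-TZVP, gives this step a reaction energy of -38.5 kcal/mol.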